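The bonds to be made in `C[N+:6](=[CH2:3])[N-:1]C(=O)c1ccccc1.FC(F)(F)[C:7]#[CH:8]>>C[N:6]1[CH2:3][C:7](C(F)(F)F)=[CH:8][N:1]1C(=O)c1ccccc1` are C3-C7 and N1-C8.

The step drawn here, read from left to right, is a 1,3-dipolar cycloaddition of an azomethine imine to an alkyne.

Which bonds give up bond order to make way for them? No link between two atoms is broken outright. C3-N6 drops to a single bond, and C7-C8, a triple bond on the left, becomes a double bond on the right.

What are the two molecules on the left? The azomethine imine `[CH2:3]=[N+:6](C)[N-:1]C(=O)c1ccccc1` is neutral overall and carries two formal charges, a plus on N6 and a minus on N1. Its methylene carbon C3 is one reacting end, and N1 is the other. The alkyne `[CH:8]#[C:7]C(F)(F)F` is terminal: C7 bears the trifluoromethyl group and C8 bears a hydrogen atom.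

What else sits at the reacting atoms? N1 bears a benzoyl group, attached through its carbonyl carbon. C3 bears two hydrogen atoms, and N6, its neighbour, bears a methyl group.

What stands on the right? There is one molecule, `CN1CC(C(F)(F)F)=CN1C(=O)c1ccccc1`, with a five-membered ring that holds two adjacent nitrogen atoms.

Which end has met which? C7, with its trifluoromethyl group, is bonded to the methylene carbon C3, and C8, with its hydrogen atom, is bonded to the benzoyl-bearing N1. The formal charges on N6 and N1 are gone from the drawing.

For both reaction energies the reactant side's energy is taken off the product side's: a difference between the separate, relaxed molecules of the two sides; the class is one in which two molecules become one; the geometries, the harmonic frequencies and the energies all come from one level, B3LYP-D3(BJ)/def2-SVP in the gas phase; each species counts as an ideal gas at 1 atm, 298.15 K.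

A correction of +16.9 kcal/mol leads from this step's reaction energy of -67.3 kcal/mol in electronic energy to -50.4 kcal/mol in free energy.

By itself the entropy term is +13.6 kcal/mol: of two molecules' translation and rotation only one molecule's is left in the product; beside the entropy term stands +3.3 kcal/mol of zero-point energy and thermal enthalpy.

Over all 22,021 computed steps in which two molecules become one, whatever their class, none larger than 28 non-hydrogen atoms, the correction has a median of +18.1 kcal/mol, and four in five lie between +16.1 kcal/mol and +19.7 kcal/mol; for a similar step of a class not counted here: add 18.1 kcal/mol to its electronic reaction energy; margin 2.0 kcal/mol. That margin comes from the classes counted, most of them cycloadditions, and does not hold for every class: many steps that join two molecules add only about 15 kcal/mol.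

+18.1 kcal/mol is the median correction of 137 counted steps of this one class; four in five of them lie from +16.6 kcal/mol to +19.4 kcal/mol; the step told here stands inside that range.

With the class known, add 18.1 kcal/mol to a further step's electronic reaction energy to get the one in free energy, with a margin of 1.5 kcal/mol, as far as that range reaches from the median; such a margin covers the correction alone and says nothing of how accurate either reaction energy is.

On this step the coarser rule gives -49.2 kcal/mol against -50.4 kcal/mol computed: 1.2 kcal/mol apart, inside the coarser rule's margin of 2.0 kcal/mol.

Worked with the class's median, -67.3 kcal/mol plus 18.1 kcal/mol comes to -49.2 kcal/mol, 1.2 kcal/mol from the computed -50.4 kcal/mol, inside the class's margin of 1.5 kcal/mol; here the two rules come equally near.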